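In the reaction `FC(F)(F)[C:7]([CH:6]=[CH2:5])=[CH2:4].O=C(C(F)(F)F)[CH:9]=[CH2:3]>>O=C(C(F)(F)F)[C@@H:9]1[CH2:5][CH:6]=[C:7](C(F)(F)F)[CH2:4][CH2:3]1`, a trifluoromethyl group sits on C7, which is joined by a double bond to the methylene end C4 and by a single bond to C6. C6 in turn carries the methylene end C5 through a second double bond. In the other molecule a trifluoroacetyl group sits on C9, which is joined by a double bond to the methylene end C3. As drawn, from left to right, this step is a Diels-Alder reaction. The bonds C5-C9 and C4-C3 form, and these two new bonds close the six-membered ring of the product. C6-C7 rises to a double bond. C5-C6 drops to a single bond, C7-C4 drops to a single bond, and C9-C3 drops to a single bond.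

The saddle point and the minima on both sides were optimised at B3LYP-D3(BJ)/def2-SVP in gas phase. At the saddle point the reacting atoms form a ring of six atoms; the shape is exo, with the trifluoroacetyl group as the reference group, and s-cis. The levels B3LYP/def2-SVP, M06-2X/6-311+G(d,p) and ωB97X-D/6-311+G(d,p) are single points on these geometries. What does the dispersion term do to the barrier, how far does the number differ from level to level, and how high is the barrier at each of them? Energies are given in electronic energy at B3LYP-D3(BJ)/def2-SVP in the gas phase and a barrier is counted from the separated molecules, unless something else is named. On the dispersion term, at B3LYP-D3(BJ)/def2-SVP, in electronic energy, the D3(BJ) dispersion term lowers the barrier, counted from the separated molecules, by 9.0 kcal/mol. As for the next single point, set against B3LYP-D3(BJ)/def2-SVP, M06-2X/6-311+G(d,p)//B3LYP-D3(BJ)/def2-SVP raises the barrier, counted from the separated molecules, by 5.5 kcal/mol; both barriers are in electronic energy in the gas phase. For the remaining single point, set against B3LYP-D3(BJ)/def2-SVP, ωB97X-D/6-311+G(d,p)//B3LYP-D3(BJ)/def2-SVP raises the barrier, counted from the separated molecules, by 6.4 kcal/mol; both barriers are in electronic energy in the gas phase. What are the barriers themselves? Level after level on the same structures (the saddle point and the minima on both sides, from B3LYP-D3(BJ)/def2-SVP), the barrier in electronic energy above the separated molecules in the gas phase reads 5.3 kcal/mol at B3LYP-D3(BJ)/def2-SVP, 14.3 kcal/mol at B3LYP/def2-SVP, 10.8 kcal/mol at M06-2X/6-311+G(d,p) and 11.7 kcal/mol at ωB97X-D/6-311+G(d,p).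

How much energy separates the two sides of the step? In the calculation, the step comes out with a -49.9 kcal/mol reaction energy in electronic energy between the separate, relaxed molecules of the two sides at B3LYP-D3(BJ)/def2-SVP in the gas phase. Next stands a -42.8 kcal/mol reaction energy in electronic energy between the separate, relaxed molecules of the two sides at B3LYP/def2-SVP//B3LYP-D3(BJ)/def2-SVP in the gas phase. The two remaining single points give a -50.2 kcal/mol reaction energy in electronic energy between the separate, relaxed molecules of the two sides at M06-2X/6-311+G(d,p)//B3LYP-D3(BJ)/def2-SVP in the gas phase and a -52.2 kcal/mol reaction energy in electronic energy between the separate, relaxed molecules of the two sides at ωB97X-D/6-311+G(d,p)//B3LYP-D3(BJ)/def2-SVP in the gas phase.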